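The bonds to be made in `C[N-:2][N+:9]#[C:7]c1ccccc1.c1csc([C:5]#[CH:4])c1>>C[n:2]1[n:9][c:7](-c2ccccc2)[cH:4][c:5]1-c1cccs1` are C7-C4 and N2-C5, and the drawn triple bonds C7-N9 and C4-C5 give way to ring bonds. As drawn, from left to right, this step is a 1,3-dipolar cycloaddition of a nitrile imine to an alkyne. The nitrile imine `C[N-:2][N+:9]#[C:7]c1ccccc1` supplies a chain of three atoms, C7, N9 and N2. At one end of this chain, N2 carries a methyl group and the formal negative charge. N9, in the middle, carries the formal positive charge, and the two charges cancel over the molecule. At the other end, C7 carries a phenyl ring. The alkyne `c1csc([C:5]#[CH:4])c1` supplies two atoms and is terminal: C4 bears a hydrogen, and C5 bears a thiophene ring, attached through the ring carbon next to sulfur. Each end of the three-atom chain takes one alkyne carbon, with C7 bonding to the hydrogen-bearing C4 and N2 bonding to the thiophene-bearing C5. The product `C[n:2]1[n:9][c:7](-c2ccccc2)[cH:4][c:5]1-c1cccs1` holds a new five-membered pyrazole ring made up of N2, N9, C7, C4 and C5. In this ring the methyl-bearing N2 stands next to the thiophene-bearing C5, and the phenyl-bearing C7 stands next to C4, which has kept its hydrogen. Neither nitrogen bears a formal charge now. Counted from the complex of the two partners: electronic energies, gas phase, geometries from B3LYP-D3(BJ)/def2-SVP throughout. At B3LYP-D3(BJ)/def2-SVP this step's barrier is 11.2 kcal/mol, at B3LYP-D3(BJ)/def2-TZVP 12.5 kcal/mol: a move by +1.3 kcal/mol. The median move among 121 steps of its class computed alike is +0.8 kcal/mol; eight of ten moves range from 0.0 kcal/mol to +1.2 kcal/mol: this step lies over the upper end of that span. What carries over to a next step computed alike is the barrier at B3LYP-D3(BJ)/def2-SVP plus the class's median, with an allowance of 0.8 kcal/mol, as an estimate of the barrier at B3LYP-D3(BJ)/def2-TZVP: the sum lay that near in eight of ten or more of the steps counted. Left as it stands, this step's 11.2 kcal/mol at B3LYP-D3(BJ)/def2-SVP lies 1.3 kcal/mol from its barrier at B3LYP-D3(BJ)/def2-TZVP; adding the median gives 12.0 kcal/mol and leaves 0.5 kcal/mol: within the allowance; that allowance is the span's longer side from the median: a step can lie beyond the end nearer the median and within the allowance. This step belongs to the 121 steps counted.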